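In `N#C/[CH:4]=[CH:5]/COC/[CH:8]=[CH:3]/[CH:7]=[CH2:9]>>N#C[C@@H:4]1[CH2:9][CH:7]=[CH:3][C@@H:8]2COC[C@H:5]21`, a cyano group sits on C4, and C4 is joined by a double bond to C5. C5 carries a methylene group, which leads through an ether oxygen and a second methylene group to C8. The step drawn here, read from left to right, is an intramolecular Diels-Alder reaction. From C8 the chain continues as a conjugated diene: C8 is double-bonded to C3, C3 is singly bonded to C7, and C7 is double-bonded to the terminal methylene carbon C9. The diene is thus C8, C3, C7 and C9, and the dienophile is C4 and C5, both within one open-chain molecule. The tether between C5 and C8 is three atoms long: methylene, oxygen, methylene. At the diene ends, C8 bears the tether and one hydrogen, while C9 bears two hydrogens. At the dienophile, C4 bears the cyano group and one hydrogen, while C5 bears the tether and one hydrogen. C3 and C7 each bear one hydrogen. Two bonds form: C9-C4 joins the terminal carbon of the diene to the carbon with the cyano group, and C8-C5 joins the two carbons that carry the tether. C4-C5 drops to a single bond, C9-C7 and C3-C8 each drop to a single bond, and C7-C3 rises to a double bond. The product `N#C[C@@H:4]1[CH2:9][CH:7]=[CH:3][C@@H:8]2COC[C@@H:5]12` contains a new six-membered carbocycle with its double bond at C7-C3, and the new bond C8-C5 is shared with a new five-membered ring that contains the oxygen. Geometries from B3LYP-D3(BJ)/def2-SVP; on them electronic energies in the gas phase, barriers from the reactant at its lowest located minimum. From B3LYP-D3(BJ)/def2-SVP to B3LYP-D3(BJ)/def2-TZVP this step's barrier goes from 22.5 kcal/mol to 24.4 kcal/mol: by +1.9 kcal/mol. Of its class 329 steps are computed alike: for them that move has a median of +2.9 kcal/mol, and eight of ten lie between +1.6 kcal/mol and +4.2 kcal/mol: this step lies inside that span. For a next step of this class computed alike: add the class's median to the barrier at B3LYP-D3(BJ)/def2-SVP and allow for 1.3 kcal/mol: so near the sum came to the barrier at B3LYP-D3(BJ)/def2-TZVP in eight of ten or more of these steps. For this step too the sum came within the allowance: 25.4 kcal/mol, 1.0 kcal/mol from its barrier at B3LYP-D3(BJ)/def2-TZVP.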